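`FC(F)(F)[C:7]1=[C:4](c2ccc(Cl)cc2)[C@H:8]2CC[C@@H:2]1[C:6]2=[O:3]`

Bonds that have to change, by label: C8-C6, C2-C6, C8-C4, C7-C2, C6-O3 and C4-C7, in `FC(F)(F)[C:7]1=[C:4](c2ccc(Cl)cc2)[C@H:8]2CC[C@@H:2]1[C:6]2=[O:3]>>[O+:3]#[C-:6].FC(F)(F)[C:7]1=[CH:2]CC[CH:8]=[C:4]1c1ccc(Cl)cc1`. As drawn, from left to right, this step is a cheletropic loss of carbon monoxide from a cyclic ketone to a diene.

The reactant, `[O:3]=[C:6]1[C@H:2]2CC[C@@H:8]1[C:4](c1ccc(Cl)cc1)=[C:7]2C(F)(F)F`, is a bridged bicyclic ketone. Keep the skeleton straight: C8 and C2 are the bridgehead carbons, each with one hydrogen, and three links join them. One link is the carbonyl carbon C6 on its own, with O3 double-bonded to it. One is a pair of unlabelled methylene carbons. The third is C4 and C7, joined by a double bond, with C8 bonded to C4 and C2 bonded to C7. C4 carries a chlorophenyl ring, chlorine para to the attachment point; C7 carries the trifluoromethyl group. Neither alkene carbon has a hydrogen. So the two bonds to C6 differ as drawn: C8 has the aryl-bearing carbon as neighbour, C2 the trifluoromethyl-bearing one.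

What to track: C8-C6 breaks and C2-C6 breaks, in the same step, and those are the only two bonds lost outright. No bond forms between atoms that were apart; everything else is a change of order. C6 departs with O3 as `[C-:6]#[O+:3]`, where C6-O3 rises to a triple bond, drawn with the negative charge on carbon and the positive charge on oxygen. The organic product is `FC(F)(F)[C:7]1=[CH:2]CC[CH:8]=[C:4]1c1ccc(Cl)cc1`. In it C8-C4 rises to a double bond, C7-C2 rises to a double bond, and C4-C7 drops to a single bond, so the two double bonds are conjugated inside the six-membered ring that the methylene pair, C8, C4, C7 and C2 make up. C8 and C2, stereocentres in the ketone, are now alkene carbons with one hydrogen each.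

Counted from the reactant at its lowest located minimum; in this class one molecule passes through the saddle point; all at B3LYP-D3(BJ)/def2-SVP, geometries and harmonic frequencies too, as an ideal gas at 298.15 K and 1 atm. From electronic to Gibbs free energy a barrier adds three changes: zero-point energy, thermal enthalpy, and entropy times minus the temperature. This reaction's barrier: 36.3 kcal/mol in electronic energy, 33.0 kcal/mol in free energy; the correction is -3.3 kcal/mol. One molecule keeps its translation and nearly all its rotation: the entropy term alone comes to -1.1 kcal/mol. Four in five of 383 counted reactions of the class show a correction from -3.6 kcal/mol to -2.4 kcal/mol, median -3.0 kcal/mol; here it lies inside that range. For a further reaction of the class: its electronic barrier less 3.0 kcal/mol, margin 0.6 kcal/mol: enough in at least four of five counted reactions. For this reaction the median correction gives 33.3 kcal/mol, the computed barrier 33.0 kcal/mol: a gap of 0.3 kcal/mol, inside the margin.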